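`O=C[CH2:3][C@H:6](C(F)(F)F)[O:8][CH:4]=[O:7]`

How does this ester lose formic acid, and how high is the barrier on the way?

Let us take it slowly and begin with what is drawn. C6 carries the trifluoromethyl group and the oxygen O8, and its neighbour C3 carries the aldehyde group and the hydrogen H3. O8 is joined to C4, which also bears the oxygen O7. Here is the whole step, with those labels on the atoms: `O=C[CH2:3][C@H:6](C(F)(F)F)[O:8][CH:4]=[O:7]>>O=C/[CH:3]=[CH:6]/C(F)(F)F.[O:8]=[CH:4][OH:7]`.

You can read the changes straight off it. H3-O7 forms, while H3-C3 and C6-O8 break. C3-C6 rises to a double bond, O8-C4 rises to a double bond, and C4-O7 drops to a single bond. At the transition state the reacting atoms form a ring of six atoms. The step drawn here, read from left to right, is an ester pyrolysis (syn elimination of an acid from a carboxylic or carbonic ester).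

Before any number, here is what one could reason from the structures alone. The forecaster reasoned that the aldehyde group on C3 should make H3 easy to move. It reasoned that the trifluoromethyl group on C6 should resist positive charge on C6 and push the barrier up. The forecaster judged that these two influences should weigh against each other in the barrier. The forecaster concluded that H3-C3 should change before H3-O7. The transition state should sit midway between the two ends, and the bonds should change in one stage.

Now we follow the path itself. For all that comes, the level is B3LYP-D3(BJ)/def2-SVP in the gas phase, the energies are given in electronic energy and a barrier is counted from the minimum at the reactant end of the path, unless something else is named. In the same way, the bond orders are of Wiberg's kind, in the IAO basis and the charges are IAO charges. Keep your eye on H3 between C3 and O7, and on C6-O8: 2% of the way along the stretch of the path in which the bonds change, the electronic energy at B3LYP-D3(BJ)/def2-SVP in the gas phase lies 7.9 kcal/mol above the minimum at the reactant end of the path; H3-O7 measures 1.78 Å (bond order 0.05), H3-C3 measures 1.10 Å (0.84), C6-O8 measures 1.47 Å (0.90).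

Where does the transition state lie? The transition state lies at 41% of the stretch of the path in which the bonds change. As for its place between the two ends of the change, the blind forecast that the transition state would be central holds: early or late is judged here by the bond orders: on average the three forming and breaking bonds have come 59% of their way at the transition state (early under 40%, late over 60%), which makes it central; the place on the way, in per cent of the stretch, is a second measure. How do H3-O7, H3-C3 and C6-O8 stand there? 41% of the way along the stretch of the path in which the bonds change, the electronic energy at B3LYP-D3(BJ)/def2-SVP in the gas phase lies 37.0 kcal/mol above the minimum at the reactant end of the path; H3-O7 measures 1.12 Å (bond order 0.53), H3-C3 measures 1.53 Å (0.28), C6-O8 measures 1.75 Å (0.54).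

In what sequence do these three bonds change? H3-C3 is half changed at 35% of the stretch of the path in which the bonds change, H3-O7 is half changed at 36% of that stretch, and C6-O8 is half changed at 45% of that stretch. At the transition state, H3-C3 and H3-O7 are about equally far along, and at the transition state, H3-C3 is further along than C6-O8. The blind forecast that H3-C3 would change before H3-O7 along the path stays open: the calculation does not settle it. Concerning the form of the change along the path, the forecast that the path would run in one stage holds: along the path the bonds change in one stage.

How high is the climb to that transition state? The calculation gives a 40.5 kcal/mol barrier in electronic energy above the minimum at the reactant end of the path at ωB97M-V/def2-TZVP//B3LYP-D3(BJ)/def2-SVP in the gas phase. Next to it stands a 37.0 kcal/mol barrier in electronic energy above the minimum at the reactant end of the path at B3LYP-D3(BJ)/def2-SVP in the gas phase. The blind forecast of 40.0 kcal/mol for the barrier in electronic energy above the minimum at the reactant end of the path at B3LYP-D3(BJ)/def2-SVP in the gas phase was 3.0 kcal/mol too high.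

Now take H3-O7, H3-C3 and C6-O8 again: 98% of the way along the stretch of the path in which the bonds change, the electronic energy at B3LYP-D3(BJ)/def2-SVP in the gas phase lies 20.6 kcal/mol above the minimum at the reactant end of the path; H3-O7 measures 0.98 Å (bond order 0.78), H3-C3 measures 1.96 Å (0.05), C6-O8 measures 2.27 Å (0.09). The path goes on beyond the point at 98% of that stretch: the energy there is still 12.9 kcal/mol above the minimum at the product end of the path. The step as a whole has a reaction energy that comes to 7.7 kcal/mol in electronic energy between the minima at the two ends of the path at B3LYP-D3(BJ)/def2-SVP in the gas phase.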